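A: Start from `C[S@:7](=[O:4])[CH2:9][CH2:5]C(=O)c1ccccc1`. S7 carries a methyl group, the oxygen O4 and the methylene carbon C9. Next to C9 sits C5, which bears H5 and the carbonyl carbon of the phenyl ketone.

B: Which bonds have to change to reach `CSO` and `C=CC(=O)c1ccccc1`?

A: H5-O4 forms, H5-C5 breaks, C9-S7 breaks. C5-C9 rises to a double bond, and S7-O4 drops to a single bond. The saddle point located has the ketone's carbonyl group s-cis to the forming C5-C9 double bond.

B: What would one say about the height from the drawing alone?

A: The forecaster reasoned that the departing hydrogen would leave negative character on the carbon beside the ketone. It reasoned that the carbonyl group and the phenyl ring would take up that charge, though it was mistaken about the ring, which is cross-conjugated: the charge delocalises only into the carbonyl group. The barrier should then be below that of a plain alkyl sulfoxide. The forecaster thought that the s-cis path would keep the conjugation at a small eclipsing cost.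

B: And the energy balance?

A: The forecaster argued that two sigma bonds would be traded for an oxygen-hydrogen bond and a carbon-carbon pi bond. It thought that the sulfur-containing fragment would be a costly one, and that the conjugated alkene would give some energy back. A mildly endothermic step was expected.

B: Fix the convention, then.

A: For everything that comes now, the level is ωB97M-V/def2-TZVP//B3LYP-D3(BJ)/def2-SVP in the gas phase and the energies are given in electronic energy, unless something else is named; a barrier is counted from the reactant at its lowest located minimum. On those terms the saddle point stands for a 24.7 kcal/mol barrier in electronic energy above the reactant at its lowest located minimum at ωB97M-V/def2-TZVP//B3LYP-D3(BJ)/def2-SVP in the gas phase.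

B: The verdict on the height?

A: The blind forecast of 26.0 kcal/mol for the barrier in electronic energy above the reactant at its lowest located minimum at ωB97M-V/def2-TZVP//B3LYP-D3(BJ)/def2-SVP in the gas phase came out 1.3 kcal/mol too high, which counts as a hit.

B: Balance of the two sides?

A: Here the blind forecast of 7.0 kcal/mol for the reaction energy in electronic energy between the separate, relaxed molecules of the two sides at ωB97M-V/def2-TZVP//B3LYP-D3(BJ)/def2-SVP in the gas phase came out 14.0 kcal/mol too low.

B: Is the lowest minimum the only starting point available?

A: The path itself ends in a minimum, and counting from there leaves a 24.7 kcal/mol barrier in electronic energy above the minimum at the reactant end of the path at ωB97M-V/def2-TZVP//B3LYP-D3(BJ)/def2-SVP in the gas phase.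

B: Same geometries, other levels?

A: Side by side, with the saddle point and the minima on both sides kept as optimised at B3LYP-D3(BJ)/def2-SVP, the barrier in electronic energy above the reactant at its lowest located minimum in the gas phase comes to 15.5 kcal/mol at B3LYP-D3(BJ)/def2-SVP, 22.0 kcal/mol at B3LYP-D3(BJ)/def2-TZVP, 20.8 kcal/mol at M06-2X/6-31G(d), 21.5 kcal/mol at PBE0-D3(BJ)/def2-TZVP and 24.7 kcal/mol at ωB97M-V/def2-TZVP.

B: What does a larger basis with the geometry's own functional do?

A: Set against B3LYP-D3(BJ)/def2-SVP, B3LYP-D3(BJ)/def2-TZVP//B3LYP-D3(BJ)/def2-SVP raises the barrier, counted from the reactant at its lowest located minimum, by 6.5 kcal/mol, both in electronic energy in the gas phase.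

B: Finally the medium.

A: For the polar case, going from the gas phase to the SMD (solvation model based on density) continuum model of acetonitrile at B3LYP-D3(BJ)/def2-SVP, in electronic energy, raises the barrier, counted from the reactant at its lowest located minimum, by 1.7 kcal/mol. For the other solvent, going from the gas phase to the SMD (solvation model based on density) continuum model of toluene at B3LYP-D3(BJ)/def2-SVP, in electronic energy, moves the barrier, counted from the reactant at its lowest located minimum, by 0.9 kcal/mol, which counts as about the same.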